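Bonds to make in `C[c:7]1[n:11][n:9][cH:6][n:2][n:10]1.CS[C:1]#[C:5]C>>CS[C:1]1=[C:5](C)[C@:7]2(C)[N:11]=[N:9][C@H:6]1[N:2]=[N:10]2`: C7-C5 and C6-C1 form. The step drawn here, read from left to right, is a Diels-Alder reaction of an azine with an alkyne. The azine `C[c:7]1[n:11][n:9][cH:6][n:2][n:10]1` is a six-membered ring of four nitrogens and two carbons, running C7, N11, N9, C6, N2, N10; C7 carries a methyl group and C6 a hydrogen. The alkyne `C[C:5]#[C:1]SC` has its triple bond between C1 and C5, with a methylthio group on C1 and a methyl group on C5. No bond is drawn as breaking outright. C5-C1 drops to a double bond. C7-N10, C7-N11, N2-C6 and N9-C6 drop to single bonds, and N10-N2 and N11-N9 rise to double bonds. What is new is a bicyclic skeleton with C7 and C6 as bridgeheads, spanned by three two-atom bridges, each a double bond. C7 now bears the methyl group, two nitrogens and C5; C6 bears the hydrogen, two nitrogens and C1; C5 and C1 are alkene carbons with their methyl and methylthio groups. B3LYP-D3(BJ)/def2-SVP, gas phase, for energies, geometries and harmonic frequencies alike; in this class two molecules meet at the saddle point, and both barriers count from the separated molecules. The energy that vibrations keep at absolute zero, the zero-point energy, differs between starting point and saddle point: that difference is added to the electronic barrier. This step shows 15.0 kcal/mol as electronic barrier and 16.5 kcal/mol with zero-point energy, hence a correction of +1.5 kcal/mol. With 182 of the class's steps counted the median correction is +1.1 kcal/mol; four in five range from +0.8 kcal/mol to +1.5 kcal/mol; the step told here lies at the upper end of that range. With only the electronic barrier of a further step in hand: add 1.1 kcal/mol, keep 0.4 kcal/mol as margin; at least four of five counted steps lay inside. Here: 16.1 kcal/mol by the sum, 16.5 kcal/mol by the calculation: 0.4 kcal/mol apart, inside the margin.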